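Start with what hangs on the reacting atoms of `CCOC(=O)/[CH:1]=[CH:9]/[CH2:3][O:2][C:5]#[N:8]`. C1 is an alkene carbon that carries the ethyl ester group. C9 is its partner in the double bond, and C3 is the methylene carbon next door. C3 is tied through the oxygen O2 to the carbon C5, which is triply bonded to the nitrogen N8. In the product `CCOC(=O)[C@H:1]([CH:9]=[CH2:3])[N:8]=[C:5]=[O:2]` the nitrogen sits on C1, beside the ester, and the vinyl group is made of C9 and C3. One bond forms, N8-C1, and one bond breaks, O2-C3. C3-C9 rises to a double bond and C9-C1 drops to a single bond. The reacting atoms make a ring of six atoms at the transition state, with the ester carbonyl group s-cis to the reacting double bond beside it.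

From the structures one would expect the heteroatom end to pay for the reaction. The forecaster reasoned that trading the triple bond and a weak bond from oxygen to the alkyl carbon for two cumulated double bonds should release energy. It reasoned that the lost conjugation between alkene and ester would take some of this back. For the climb, the forecaster pictured an easy cyclic shift, and it thought that the ester on C1 would help the incoming nitrogen slightly. It expected the s-cis arrangement of the enoate to add to the cost.

Now the energies need a convention: the level is ωB97M-V/def2-TZVP//B3LYP-D3(BJ)/def2-SVP in the gas phase and the energies are given in electronic energy, unless something else is named; a barrier is counted from the reactant at its lowest located minimum. For this saddle point the calculation gives a 20.7 kcal/mol barrier in electronic energy above the reactant at its lowest located minimum at ωB97M-V/def2-TZVP//B3LYP-D3(BJ)/def2-SVP in the gas phase. On the height of the climb, the blind forecast of 28.0 kcal/mol for the barrier in electronic energy above the reactant at its lowest located minimum at ωB97M-V/def2-TZVP//B3LYP-D3(BJ)/def2-SVP in the gas phase lies 7.3 kcal/mol over the calculated value. The energy change across the step comes out as a reaction energy of -26.0 kcal/mol in electronic energy between the separate, relaxed molecules of the two sides at ωB97M-V/def2-TZVP//B3LYP-D3(BJ)/def2-SVP in the gas phase. The blind forecast of -16.0 kcal/mol for the reaction energy in electronic energy between the separate, relaxed molecules of the two sides at ωB97M-V/def2-TZVP//B3LYP-D3(BJ)/def2-SVP in the gas phase lies 10.0 kcal/mol over the calculated value.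

That barrier is one of several correct figures for the same saddle point. Take the starting point of the count. Following the path back from the saddle point ends in a minimum of its own, and from there one finds a 20.5 kcal/mol barrier in electronic energy above the minimum at the reactant end of the path at ωB97M-V/def2-TZVP//B3LYP-D3(BJ)/def2-SVP in the gas phase.

Next comes the level of theory, with the geometries left untouched: on the geometries optimised at B3LYP-D3(BJ)/def2-SVP, the saddle point's and those of the minima on both sides, the barrier in electronic energy above the reactant at its lowest located minimum in the gas phase comes to 15.7 kcal/mol at B3LYP-D3(BJ)/def2-SVP, 17.6 kcal/mol at B3LYP/6-31G(d), 19.5 kcal/mol at PBE0-D3(BJ)/def2-SVP, 20.6 kcal/mol at ωB97X-D/6-311+G(d,p) and 20.7 kcal/mol at ωB97M-V/def2-TZVP. Set against the geometry's own level, going from B3LYP-D3(BJ)/def2-SVP to B3LYP/6-31G(d)//B3LYP-D3(BJ)/def2-SVP, in electronic energy in the gas phase, raises the barrier, counted from the reactant at its lowest located minimum, by 1.9 kcal/mol. Changing the functional, going from B3LYP-D3(BJ)/def2-SVP to PBE0-D3(BJ)/def2-SVP//B3LYP-D3(BJ)/def2-SVP, in electronic energy in the gas phase, raises the barrier, counted from the reactant at its lowest located minimum, by 3.8 kcal/mol. In the same way, going from B3LYP-D3(BJ)/def2-SVP to ωB97X-D/6-311+G(d,p)//B3LYP-D3(BJ)/def2-SVP, in electronic energy in the gas phase, raises the barrier, counted from the reactant at its lowest located minimum, by 4.9 kcal/mol.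

The medium is the remaining variable. For acetonitrile, going from the gas phase to a conductor-like polarizable continuum model of acetonitrile at B3LYP-D3(BJ)/def2-SVP, in electronic energy, moves the barrier, counted from the reactant at its lowest located minimum, by 0.2 kcal/mol, which counts as about the same, and going from the gas phase to the SMD (solvation model based on density) continuum model of acetonitrile at B3LYP-D3(BJ)/def2-SVP, in electronic energy, moves the barrier, counted from the reactant at its lowest located minimum, by 0.5 kcal/mol, which counts as about the same. For toluene, going from the gas phase to a conductor-like polarizable continuum model of toluene at B3LYP-D3(BJ)/def2-SVP, in electronic energy, moves the barrier, counted from the reactant at its lowest located minimum, by 0.2 kcal/mol, which counts as about the same, and going from the gas phase to the SMD (solvation model based on density) continuum model of toluene at B3LYP-D3(BJ)/def2-SVP, in electronic energy, moves the barrier, counted from the reactant at its lowest located minimum, by 0.3 kcal/mol, which counts as about the same.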